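The bonds to be made in `COC(=O)[C:3]#[N+:5][N-:4]C.CO[C:6]#[C:2]C>>COC(=O)[c:3]1[n:5][n:4](C)[c:6](OC)[c:2]1C` are C3-C2 and N4-C6. C3 carries the ester group and N4 a methyl group, at the two ends of the chain C3-N5-N4; C2 carries a methyl group and C6 a methoxy group, at the two ends of the triple bond C2-C6. No bond is drawn as breaking outright: C3-N5 and C2-C6 are triple bonds on the left and ring bonds on the right. Closing the two new bonds joins C3, N5, N4, C6 and C2 into a ring of five atoms.

The step drawn here, read from left to right, is a 1,3-dipolar cycloaddition of a nitrile imine to an alkyne.

The structures leave the height of the climb open, and with it a prior matter: what does "the barrier" refer to for this one saddle point? From which zero is it counted, and how far does its value move when the structures stay fixed and the method of the energy changes?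

Here the level is ωB97M-V/def2-TZVP//B3LYP-D3(BJ)/def2-SVP in the gas phase, energies are told in electronic energy and a barrier is measured from the separated molecules, save where something else is named. The saddle point has a barrier that comes to 9.5 kcal/mol in electronic energy above the separated molecules at ωB97M-V/def2-TZVP//B3LYP-D3(BJ)/def2-SVP in the gas phase. The two partners also form a complex, and this minimum offers a starting point of its own. The same saddle point then has a barrier that comes to 13.6 kcal/mol in electronic energy above the complex of the two partners at ωB97M-V/def2-TZVP//B3LYP-D3(BJ)/def2-SVP in the gas phase.

How far apart do the two zeros lie with the method used for the geometries? Counted from the complex of the two partners the barrier in electronic energy at B3LYP-D3(BJ)/def2-SVP in the gas phase is 6.6 kcal/mol higher than counted from the separated molecules. One caution: in a basis of this size each partner borrows the other's basis functions once the two are close, which lowers the complex and the transition state by a few kcal/mol against the separated molecules (basis-set superposition).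

What does the same saddle point give when only the method of the energy changes? Level after level on the same structures (the saddle point and the minima on both sides, from B3LYP-D3(BJ)/def2-SVP), the barrier in electronic energy above the separated molecules in the gas phase reads 4.5 kcal/mol at B3LYP-D3(BJ)/def2-SVP, 9.2 kcal/mol at M06-2X/6-311+G(d,p), 8.0 kcal/mol at PBE0-D3(BJ)/def2-TZVP and 9.5 kcal/mol at ωB97M-V/def2-TZVP. Each reading can be set against the geometry's own method. From B3LYP-D3(BJ)/def2-SVP to M06-2X/6-311+G(d,p)//B3LYP-D3(BJ)/def2-SVP the barrier, counted from the separated molecules, rises by 4.7 kcal/mol; both barriers are in electronic energy in the gas phase. From B3LYP-D3(BJ)/def2-SVP to PBE0-D3(BJ)/def2-TZVP//B3LYP-D3(BJ)/def2-SVP the barrier, counted from the separated molecules, rises by 3.5 kcal/mol; both barriers are in electronic energy in the gas phase.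

The path ends at `COC(=O)c1nn(C)c(OC)c1C`, with the ring closed. The step has a reaction energy that comes to -117.2 kcal/mol in electronic energy between the minima at the two ends of the path at ωB97M-V/def2-TZVP//B3LYP-D3(BJ)/def2-SVP in the gas phase. Its companion figure is a reaction energy that comes to -111.6 kcal/mol in electronic energy between the minima at the two ends of the path at B3LYP-D3(BJ)/def2-SVP in the gas phase.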